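In `C1N[C@H]1[C@@H]1[NH:5][CH2:8]1>>C1N[C@H]1[C@@H]1[NH2+:5][CH-:8]1`, the reacting atoms N5 and C8 are neighbours in a three-membered ring, and a second three-membered ring stands on the carbon next to both. A class here gathers steps in which the same bonds change; in this step a hydrogen-nitrogen bond forms and a carbon-hydrogen bond breaks; its fellow members are steps that start from one molecule, from two public data sets, recomputed here. The sorting looks at the changing bonds and at which of them share an atom, at nothing beyond in the molecule; the members hold up to 9 non-hydrogen atoms. The reactant is built of two aziridine rings, each of one nitrogen and two carbons, joined by a carbon-carbon single bond between their methine carbons. N5 is a secondary amine nitrogen carrying one hydrogen; its two ring bonds go to C8 and to the methine carbon. C8 is a methylene carbon, and one of its two hydrogens is H8. Neither reacting atom carries a substituent other than hydrogen, and the reactant holds no double bond and no formal charge. H8 passes between directly bonded atoms, from C8 to N5: C8-H8 breaks and N5-H8 forms. New in the product are this N5-H8 bond and a pair of formal charges: N5 now bears two hydrogens and a positive charge, and C8 bears one hydrogen and a negative charge, a ring carbanion next to an ammonium nitrogen. Both barriers are electronic energies in the gas phase, counted from the minimum at the reactant end of the path, on geometries from B3LYP-D3(BJ)/def2-SVP. From B3LYP-D3(BJ)/def2-SVP to ωB97M-V/def2-TZVP this step's barrier goes from 67.4 kcal/mol to 66.5 kcal/mol: by -0.9 kcal/mol. The 223 steps of its class computed alike show -0.8 kcal/mol in the median for that change, eight of ten between -2.2 kcal/mol and +1.9 kcal/mol: this step lies inside that span. The class moves by -0.8 kcal/mol in the median, by less than its allowance; on a single step the median may help or not; for a next step of this class computed alike, add the class's median to its barrier at B3LYP-D3(BJ)/def2-SVP and allow 2.7 kcal/mol either way for the barrier at ωB97M-V/def2-TZVP: in the class itself that held for eight of ten or more of the steps. If nothing is added, this step's barrier at B3LYP-D3(BJ)/def2-SVP is 0.9 kcal/mol off the one at ωB97M-V/def2-TZVP; the class's median added gives a sum of 66.6 kcal/mol, 0.1 kcal/mol away: within the allowance. This step is itself among the 223 steps counted.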